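`CCC[C:2]#[N+:7][S-:9].C1CC1[CH:6]=[CH2:3]>>CCC[C:2]1=[N:7][S:9][CH2:3][C@H:6]1C1CC1`

`CCC[C:2]#[N+:7][S-:9].CS[CH:6]=[CH2:3]>>CCC[C:2]1=[N:7][S:9][CH2:3][C@@H:6]1SC`

As drawn, from left to right, either reaction is a 1,3-dipolar cycloaddition of a nitrile sulfide to an alkene.

One group is swapped between the two structures: the substituent on C6 of the alkene is a cyclopropyl ring in the cyclopropyl member and a methylthio group in the methylthio member. The rest of the drawing is identical. Both members use the same nitrile sulfide: a propyl chain on C2, C2 triply bonded to N7, and N7 bonded to S9, with a formal plus charge on N7 and a formal minus charge on S9. The partner is a terminal alkene, vinylcyclopropane in the cyclopropyl member and methyl vinyl sulfide in the methylthio member, with C3 as the methylene end and C6 as the carbon that carries the group. Two bonds form in both reactions: C2-C6 and S9-C3. Nothing is drawn as breaking. C6-C3 drops to a single bond, and C2-N7, drawn triple in the nitrile sulfide, is drawn double in the product. The swapped group sits directly on C6, an atom that gains a new bond. The cyclopropyl ring is attached through one of its ring carbons, the methylthio group through its sulfur. Each product is a neutral five-membered ring running through C2, N7, S9, C3 and C6, with the propyl chain on C2 and the swapped group on C6, which is drawn as a stereocentre.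

Gaps of 1.0 kcal/mol or less are left uncalled; every barrier below is an electronic energy at B3LYP-D3(BJ)/def2-SVP; for either member a barrier is the height above the separated molecules; the geometries come from the gas phase for both media.

For the cyclopropyl member the barrier in the gas phase is 6.7 kcal/mol, for the methylthio member it is 5.6 kcal/mol: the two lie 1.1 kcal/mol apart, and the methylthio member has the lower barrier.

In a conductor-like polarizable continuum model of toluene, the cyclopropyl member has a barrier of 8.5 kcal/mol and the methylthio member one of 7.7 kcal/mol, a gap of 0.8 kcal/mol: too close to call.

From the gas phase to the conductor-like model of toluene the cyclopropyl member's barrier moves by +1.8 kcal/mol and the methylthio member's by +2.1 kcal/mol; the gap between the two, counted as the methylthio member's barrier less the cyclopropyl member's, changes from -1.1 kcal/mol to -0.8 kcal/mol, by 0.3 kcal/mol.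

For the 522 pairs counted in this class, which 364 reactions make up, barriers move by 1.5 kcal/mol in the median, gaps by 0.3 kcal/mol, each taken without its sign; in eight of ten pairs the gap moves by 0.6 kcal/mol at most; 284 of the pairs have a gap that is called in the gas phase: in the conductor-like model of toluene the order is kept in 258 of these, turned round in none and too close to call in 26; this pair is one of those counted.

Where a further pair of the class comes in, take the gap in the gas phase as the estimate of the gap in the conductor-like model of toluene, usually to within 0.6 kcal/mol; a barrier by itself moves by 1.5 kcal/mol in the median, at least twice as far as a gap (0.3 kcal/mol); what is counted is how the change of medium carries through a pair, not the error of the continuum model.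

For this pair the gap's move is 0.3 kcal/mol: within the 0.6 kcal/mol of eight in ten; the order of the two is called in the gas phase and too close to call in the conductor-like model of toluene.

How often such an estimate holds was counted on some computed cases of the class; for further cases it may hold less often.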